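`O=[N+]([O-])c1ccc([C:5](=[O:8])[N-:7][N+:2]#[C:6]c2ccccc2)cc1`

C6-O8 has to be made, while N7-C5, C6-N2 and C5-O8 change their bond order, in this reaction: `O=[N+]([O-])c1ccc([C:5](=[O:8])[N-:7][N+:2]#[C:6]c2ccccc2)cc1>>O=[N+]([O-])c1ccc(-[c:5]2[o:8][c:6](-c3ccccc3)[n:2][n:7]2)cc1`. As drawn, from left to right, this step is a ring closure of an N-acyl nitrile imine to a 1,3,4-oxadiazole.

Start with the reactant, read from one end to the other. A benzene ring carries a nitro group and, para to it, the carbon C5. C5 is the carbon of an acyl group: it has a double bond to O8 and a single bond to N7. N7 carries a formal negative charge and bears no hydrogen. It is joined by a single bond to N2, which carries a formal positive charge. N2 has a triple bond to C6, and C6 bears an unsubstituted phenyl ring. So the chain runs C5, N7, N2, C6, with O8 on C5 at one end and the phenyl ring on C6 at the other. The nitro group has its own pair of formal charges, and it stays as drawn.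

The one new bond is C6-O8, which joins the acyl oxygen to the carbon at the other end of the chain. No drawn bond breaks. Three bonds change their order. C5-O8 drops to a single bond. N7-C5 rises to a double bond. C6-N2, a triple bond as drawn in the reactant, becomes a double bond. No hydrogen changes place, and reactant and product are isomers, made of the same atoms.

What is new in the product is a five-membered ring of C5, O8, C6, N2 and N7. O8 now bears two carbons, C5 keeps the para-nitrophenyl group, C6 keeps the phenyl ring, and N2 and N7 carry no formal charge.

In this class one molecule passes through the saddle point; level, geometries and harmonic frequencies: B3LYP-D3(BJ)/def2-SVP; an ideal gas, 298.15 K, 1 atm; barriers count from the reactant at its lowest located minimum. From electronic to Gibbs free energy a barrier adds three changes: zero-point energy, thermal enthalpy, and entropy times minus the temperature. 6.8 kcal/mol in electronic energy, 7.5 kcal/mol in free energy: a correction of +0.7 kcal/mol. The entropy term alone comes to +1.7 kcal/mol: a single molecule keeps its translation and nearly all its rotation on the way to the saddle point. In the 97 reactions counted for this class the median correction is +0.8 kcal/mol, four in five from +0.4 kcal/mol to +1.4 kcal/mol; here it lies inside that range. What to try on a further reaction of the class: add 0.8 kcal/mol, allow a margin of 0.6 kcal/mol; at least four cases in five stayed inside that. Here: 6.8 kcal/mol plus 0.8 kcal/mol makes 7.6 kcal/mol, against 7.5 kcal/mol computed: 0.1 kcal/mol apart, inside the margin.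

How often such an estimate holds was counted on some computed cases of the class; for further cases it may hold less often.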